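Start with what the drawing shows. The reactant `C[C:7](C)([CH:4]=O)[CH:6](N)[NH2:1]` has a quaternary carbon, C7, that carries two methyl groups, the aldehyde carbon C4 and the neighbouring carbon C6. C6 in turn bears two amino groups and one hydrogen; one of these nitrogens is N1, the other stays where it is. The products are `C[C:7](C)=[CH:6]N`, which keeps C7, C6 and the untouched amino group, and `O=[CH:4][NH2:1]`, which is made of C4, its oxygen and N1. To get from one side to the other, N1-C4 forms, C7-C4 breaks and C6-N1 breaks. C7-C6 rises to a double bond. The four reacting atoms N1, C4, C7 and C6 close a ring of four atoms at the transition state.

What would one expect from these structures alone? The forecaster reasoned that the amino group remaining on C6 could push its lone pair toward C6 as N1 leaves. It reasoned that this push should cheapen the cleavage of the bond from C6 to the departing nitrogen. The forecaster thought that the carbonyl oxygen would make C4 a good target for the lone pair of N1. It therefore expected the attack of N1 on C4 to come ahead of the release of N1 from C6. The forecaster pictured an addition followed by a double cleavage, so the path would run in two stages through one transition state. The forecaster argued that a four-membered arrangement in which a carbon-carbon and a carbon-nitrogen bond must both be given up should be costly, and that the help from nitrogen and oxygen would be too small to make it easy. The transition state was expected to lie midway between the two ends, since the forecaster judged that the addition would be largely done there and that the cleavages would be only partly done.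

Now the path itself. Two conventions are needed: what follows is electronic energy at B3LYP-D3(BJ)/def2-SVP in the gas phase wherever nothing else is named, with each barrier counted from the minimum at the reactant end of the path, and charges are IAO charges and bond orders are Wiberg bond orders in the IAO basis.

The place to look at the reactant end is the gap between N1 and the aldehyde carbon, next to the two bonds that are to be given up: 1% into the stretch of the path in which the bonds change, the electronic energy at B3LYP-D3(BJ)/def2-SVP in the gas phase stands at 7.3 kcal/mol above the minimum at the reactant end of the path; N1-C4 is 2.28 Å long (bond order 0.11), C7-C4 is 1.54 Å long (0.93), C6-N1 is 1.49 Å long (0.96).

How high is the top? The computed path has a barrier in electronic energy above the minimum at the reactant end of the path at B3LYP-D3(BJ)/def2-SVP in the gas phase that comes to 40.6 kcal/mol. A second treatment on the same geometries has a barrier in electronic energy above the minimum at the reactant end of the path at ωB97M-V/def2-TZVP//B3LYP-D3(BJ)/def2-SVP in the gas phase that comes to 45.1 kcal/mol. On the height, the blind forecast of 38.0 kcal/mol for the barrier in electronic energy above the minimum at the reactant end of the path at B3LYP-D3(BJ)/def2-SVP in the gas phase was 2.6 kcal/mol too low.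

Where on the path does the top sit? The transition state comes at 49% of the stretch of the path in which the bonds change. The blind forecast that the transition state would be central holds: judged by how far the bond changes have come, the transition state is central.

Which of the three bonds trails? In the calculation, along the path C7-C4 lags behind N1-C4, and along the path C7-C4 lags behind C6-N1. Regarding the two bonds to nitrogen, the blind forecast that N1-C4 would change before C6-N1 along the path stays open: the calculation does not settle it. As to how the path is divided, the forecast that the path would run in two stages does not hold: the path has a single stage.

What remains is the product end, where the thing to check is the distance of C4 and N1 from the carbons they were attached to: 99% into the stretch of the path in which the bonds change, the electronic energy at B3LYP-D3(BJ)/def2-SVP in the gas phase stands at 9.9 kcal/mol above the minimum at the reactant end of the path; N1-C4 is 1.40 Å long (bond order 1.11), C7-C4 is 2.53 Å long (0.06), C6-N1 is 2.71 Å long (0.00).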